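`COC[C:9]1([C:4](=O)[N:8]=[N+:1]=[N-:2])CC1>>COC[C:9]1([N:8]=[C:4]=O)CC1.[N:1]#[N:2]`

`COC(=O)[C:9]1([C:4](=O)[N:8]=[N+:1]=[N-:2])CC1>>COC(=O)[C:9]1([N:8]=[C:4]=O)CC1.[N:1]#[N:2]`

Each of the two reactions drawn here, read from left to right, is a Curtius rearrangement.

In the methoxymethyl member and the methoxycarbonyl member alike, the reactant is an acyl azide: the carbonyl carbon C4 bears an oxygen and the azide chain N8, N1, N2, and it is joined to C9. Each reactant contains a three-membered carbocycle. C9 belongs to that ring, where it is bonded to two methylene carbons. In both reactions one bond forms and two break: C9-N8 forms, C9-C4 breaks and N8-N1 breaks. C4-N8 rises to a double bond, and N1-N2 rises from a double to a triple bond. The one group that differs stands directly on C9, an atom that gains one bond and loses another. In the methoxymethyl member that group is attached through a methylene carbon carrying a methoxy group; in the methoxycarbonyl member it is attached through an ester carbonyl carbon carrying a methoxy group. The products are dinitrogen, made up of N1 and N2, and an isocyanate, in which N8 is bonded to C9 and C4 keeps its oxygen. The ring and the varied group stay on C9 in each isocyanate.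

All barriers here are electronic energies from one level, B3LYP-D3(BJ)/def2-SVP; the two barriers have the same kind of zero: the reactant at its lowest located minimum; one set of geometries, from the gas phase, serves both media; which barrier is the lower is said only for gaps over 1.0 kcal/mol.

In the gas phase the calculation gives 41.2 kcal/mol for the methoxymethyl member and 37.6 kcal/mol for the methoxycarbonyl member: the two lie 3.6 kcal/mol apart, and the methoxycarbonyl member has the lower barrier.

In a conductor-like polarizable continuum model of toluene one finds a barrier of 39.9 kcal/mol for the methoxymethyl member and of 36.6 kcal/mol for the methoxycarbonyl member, a gap of 3.3 kcal/mol with the methoxycarbonyl member as the lower.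

Going from the gas phase to the conductor-like model of toluene, the barrier of the methoxymethyl member moves by -1.3 kcal/mol, that of the methoxycarbonyl member by -1.0 kcal/mol; the gap, the methoxycarbonyl member's barrier less the methoxymethyl member's, goes from -3.6 kcal/mol to -3.3 kcal/mol: a move of 0.3 kcal/mol.

For the 238 pairs counted in this class, which 183 reactions make up, the same change of medium moves a barrier by 0.8 kcal/mol in the median and a pair's gap by 0.1 kcal/mol, sizes without sign; eight of ten gaps move by 0.3 kcal/mol or less; where the gap is called in the gas phase, in 100 pairs, the order holds in the conductor-like model of toluene in 91, turns in none and is too close to call in 9; the class's count takes in this pair too.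

Where a further pair of the class comes in, the gap in the conductor-like model of toluene is usually found within 0.3 kcal/mol of the gap in the gas phase; the barriers themselves move at least twice as far: 0.8 kcal/mol in the median against 0.1 kcal/mol; how true the continuum model is lies outside these numbers.

The gap of this pair moves by 0.3 kcal/mol, which lies within the 0.3 kcal/mol that covers eight cases of ten; and the order stands: the lower barrier is the methoxycarbonyl member's in the gas phase and in the conductor-like model of toluene.

How often such an estimate holds was counted on some computed cases of the class; for further cases it may hold less often.

On the same geometries the more reliable ωB97M-V/def2-TZVP gives gas-phase barriers of 32.3 kcal/mol for the methoxymethyl member and 29.0 kcal/mol for the methoxycarbonyl member.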